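The three-atom unit `[CH2:6]=[NH+:4][CH2-:8]` has hydrogens on every atom of its chain. C6 and C8 each hold two hydrogens and N4 holds one. The drawing puts a double bond between C6 and N4, a positive charge on N4 and a negative charge on C8. The alkene `CC(C)(C)[CH:2]=[CH2:1]` has two different ends. C1 is a methylene end with two hydrogens, while C2 holds one hydrogen and the tert-butyl group, whose quaternary carbon stands directly next to the reacting atom. That group is the sole substituent on any reacting atom of the two molecules.

Which bonds have to change? The reaction as drawn is `[CH2:6]=[NH+:4][CH2-:8].CC(C)(C)[CH:2]=[CH2:1]>>CC(C)(C)[C@@H:2]1[CH2:8][NH:4][CH2:6][CH2:1]1`. C6-C1 forms and C8-C2 forms, two new bonds that join the ends of the three-atom unit to the two alkene carbons. C6-N4 drops to a single bond, and C1-C2 drops to a single bond. The ring that closes has five atoms, four carbons and one nitrogen, and both formal charges vanish from the drawing. C8 ends up bonded to the carbon with the tert-butyl group, and C6 to the methylene end.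

What then separates the two paths? The bonds are the same on both. C2 becomes a stereocentre, and as drawn path 2 leads to `CC(C)(C)[C@H]1CCNC1` and path 1 leads to `CC(C)(C)[C@@H]1CCNC1`, but these are mirror images, and each path gives both. Path 2 goes through an exo transition state and path 1 through an endo one, and on both the reacting atoms form a ring of five atoms.

Which of the two should have the lower barrier? The forecaster reasoned that the unsubstituted three-atom unit would offer the endo approach nothing electronic. The forecaster thought that on the endo path the methyl groups of the tert-butyl group would be pressed against the hydrogens and the nitrogen of that unit as C8-C2 formed. The forecaster reasoned that the exo path would avoid this contact. The forecaster judged that the repulsion would outweigh any attraction in the compact endo arrangement. The forecaster expected that path 2 would have the lower barrier.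

Unless something else is named, an energy here is an electronic energy at ωB97M-V/def2-TZVP on geometries from B3LYP-D3(BJ)/def2-SVP in the gas phase and a barrier is counted from the separated molecules. On the barriers of the two paths: the blind forecast that path 2 would have the lower barrier does not hold: the barrier in electronic energy above the separated molecules at ωB97M-V/def2-TZVP//B3LYP-D3(BJ)/def2-SVP in the gas phase on path 2, 2.4 kcal/mol, and that on path 1, 2.1 kcal/mol, are about the same.

How far apart do the two saddle points lie? Set side by side, the barrier in electronic energy above the separated molecules at ωB97M-V/def2-TZVP//B3LYP-D3(BJ)/def2-SVP in the gas phase of path 1 and that of path 2 lie 0.3 kcal/mol apart, which counts as about the same. For the fork as a whole, path 1 and path 2 lie too close to name a winner.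

And the far end of each path? The two products hold the same atoms and the same bonds as drawn. The reaction energy in electronic energy between the separate, relaxed molecules of the two sides at ωB97M-V/def2-TZVP//B3LYP-D3(BJ)/def2-SVP in the gas phase on path 2, -72.1 kcal/mol, and that on path 1, -72.1 kcal/mol, are about the same.

How far have the bonds come at the two saddle points? Charges are IAO charges and bond orders are Wiberg bond orders in the IAO basis, at B3LYP-D3(BJ)/def2-SVP. Taking path 2 and then path 1, at the transition state of path 2, C6-C1 and C8-C2 are about equally far along, and C6-C1 and C8-C2 are about equally far along at the transition state of path 1. For the place of each saddle point on its path, the transition state is early in both paths.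

Do the two saddle points differ in the progress of their bonds, or in the charges on the reacting carbons? Setting path against path at these atoms, the two paths are about the same in the share of its change in bond order that C6-C1 has made, the share of its change in bond order that C8-C2 has made, the charge on C6, the charge on C8, the charge on C1 and the charge on C2, all at the transition state.

How do the barriers look with the method that supplied the geometries? The barrier in electronic energy above the separated molecules at B3LYP-D3(BJ)/def2-SVP in the gas phase on path 2, 0.0 kcal/mol, and that on path 1, -0.4 kcal/mol, are about the same.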